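`C=C/[CH:6]=[N+:7](/C)[O-:8].FC(F)(F)OC[C:3]#[CH:4]>>C=C[C@H:6]1[N:7](C)[O:8][CH:4]=[C:3]1COC(F)(F)F`

`C=C/[CH:6]=[N+:7](/C)[O-:8].FC[C:3]#[CH:4]>>C=C[C@@H:6]1[N:7](C)[O:8][CH:4]=[C:3]1CF`

Each of the two reactions drawn here, read from left to right, is a 1,3-dipolar cycloaddition of a nitrone to an alkyne.

The single change: on the methylene carbon of the alkyne, the trifluoromethoxy member has a trifluoromethoxy group where the fluoro member has a fluorine atom. The nitrone is the same molecule in both. In it, C6 carries a hydrogen and a vinyl group and is double-bonded to N7; N7 carries a methyl group and the formal plus charge, and O8 on N7 has the formal minus charge. In the alkyne, C3 and C4 share the triple bond; C4 is the terminal carbon with its hydrogen, and C3 holds the methylene. In both members two bonds form, C6-C3 and O8-C4. C6-N7 drops to a single bond, and C3-C4 drops to a double bond. Nothing in the drawing comes apart. Where the changed group sits: the methylene is the neighbour of C3, an atom that gains a bond, and the group hangs on that methylene, one atom further off. Each product is a neutral five-membered ring of C6, N7, O8, C4 and C3, with the double bond between C3 and C4, the vinyl group on C6, the methyl group on N7, and the methylene with its group on C3.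

Two barriers that lie 1.0 kcal/mol or less apart count as too close to call; the barriers are given in electronic energy, in the gas phase; the zero of both barriers is the separated molecules; one set of geometries, from B3LYP-D3(BJ)/def2-SVP, serves both levels. At B3LYP/def2-SVP the calculation gives 14.7 kcal/mol for the trifluoromethoxy member and 14.6 kcal/mol for the fluoro member, a gap of 0.1 kcal/mol: too close to call. The trifluoromethoxy member's barrier stands at 5.6 kcal/mol and the fluoro member's at 6.9 kcal/mol at B3LYP-D3(BJ)/def2-SVP: the trifluoromethoxy member has the lower barrier, by 1.3 kcal/mol. Set against B3LYP/def2-SVP, B3LYP-D3(BJ)/def2-SVP moves the trifluoromethoxy member's barrier by -9.1 kcal/mol and the fluoro member's by -7.7 kcal/mol: the gap (the fluoro member's barrier less the trifluoromethoxy member's) goes from -0.1 kcal/mol to +1.3 kcal/mol and so moves by 1.4 kcal/mol. Across 334 counted pairs of 339 reactions in this class, a gap moves by 0.6 kcal/mol in the median where a barrier moves by 7.4 kcal/mol (sizes alone), and by 1.1 kcal/mol or less in eight pairs of ten; among the 221 pairs with a called gap at B3LYP/def2-SVP the order is the same at B3LYP-D3(BJ)/def2-SVP for 190, the other way round for 2 and too close to call for 29; the count takes in this pair too. Should a further pair of this class come up, the gap at B3LYP/def2-SVP carries over to B3LYP-D3(BJ)/def2-SVP as it is, within 1.1 kcal/mol in eight cases of ten; a single barrier is another matter: its median move, 7.4 kcal/mol, is at least twice the gap's, 0.6 kcal/mol; these numbers are on the change of level alone, not on how true either level is. This pair's gap moves by 1.4 kcal/mol, beyond the allowance of 1.1 kcal/mol; at B3LYP/def2-SVP the two are too close to call; at B3LYP-D3(BJ)/def2-SVP the trifluoromethoxy member has the lower barrier.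

How often such an estimate holds was counted on some computed cases of the class; for further cases it may hold less often.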